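How far along its path does the saddle point of this step lie, and where does that place it among the steps of its class?

At the reactant end of the path, before any bond has started to change, the molecule is `C/[C:8](=[CH:6]/[C:5](C(F)(F)F)=[O:4])[O:2][CH:9]=O`. Its reacting frame is a chain of five atoms: O2, C8, C6, C5 and O4. C8 carries a methyl group and is joined to C6 by a double bond. C6 carries one hydrogen and links C8 to C5. C5 carries the trifluoromethyl group and is joined to O4 by a double bond, which makes it a ketone carbon. O2 is the ester oxygen on C8, and it is bonded to C9, the carbon of a formyl group, which bears one hydrogen and a doubly bonded oxygen of its own. At this end O4 has no bond to C9.

At the other end of the path stands `C[C:8](/[CH:6]=[C:5](/C(F)(F)F)[O:4][CH:9]=O)=[O:2]`. As drawn, from left to right, this step is a 1,5-shift of an acyl group between the two oxygens of an enol ester of a 1,3-dicarbonyl compound.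

The group that moves is the formyl group. C9 keeps its hydrogen and its doubly bonded oxygen, and what changes is the oxygen of the chain to which it is attached. One bond forms, O4-C9, and one breaks, O2-C9. The four bonds of the chain change with them. C5-C6 rises to a double bond, and C8-O2 rises to a double bond. O4-C5 drops to a single bond, and C6-C8 drops to a single bond. In the product C8 is the ketone carbon, bearing the methyl group and the doubly bonded O2, while O4 has become the ester oxygen on C5. The carbon-carbon double bond of the chain now lies between C5 and C6. The groups on the chain stay where they were drawn: the methyl group on C8, the hydrogen on C6 and the trifluoromethyl group on C5. The two ends of the chain therefore bear different groups, the methyl group at the carbon next to O2 and the trifluoromethyl group at the carbon next to O4.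

How far a bond has come means the share that it has made of its change in Wiberg bond order between the path's two ends; energies are electronic, at B3LYP-D3(BJ)/def2-SVP, in the gas phase, counted from the minimum at the reactant end of the path. This step's barrier is 12.4 kcal/mol and its reaction energy +0.4 kcal/mol. At the saddle point O4-C9 measures 1.72 Å (bond order 0.49) and O2-C9 measures 1.73 Å (bond order 0.49). 50%: so far, on the mean, the two forming and breaking bonds have come at the saddle point; over 73 steps of the class, computed alike, the median is 50%, and the middle eight tenths run from 49% to 51%: this step lies at that median. These steps split at their median reaction energy, +0.3 kcal/mol: the half with the lower reaction energies has its saddle points at a median of 50%, the other half at 51%: within a point of each other: in this class the two halves do not part; this step is of the half with the higher reaction energies. Over 87 classes computed alike the classes' saddle points lie at a median of 27% in the most downhill third of the classes, by their median reaction energies (-107.9 kcal/mol to -31.5 kcal/mol), of 39% in the middle third and of 51% in the third at the uphill end (-9.5 kcal/mol to +39.7 kcal/mol); this step's class, at +0.3 kcal/mol, stands in the last third; for related steps textbooks know this direction, the more downhill the earlier the saddle point, as the Hammond postulate. In this step's class the bonds have come within one point of the class's median in eight of ten or more of the steps: so much to allow for on a next step of the class.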